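How high is the barrier when the azide group on this six-membered ring closes onto the ring nitrogen?

Let us start from the drawing, which holds everything we need: `c1cc(C2CCC2)[n:3][c:9]([N:2]=[N+:4]=[N-:5])c1>>c1cc(C2CCC2)[n:3]2[n:5][n:4][n:2][c:9]2c1`. The six-membered ring, made of five carbons and the nitrogen N3, carries two substituents, one on each side of N3. On C9 stands the azide group, a chain of three nitrogens: N2 is bonded to C9, N4 is the central atom with the formal plus charge, and N5 is the terminal atom with the formal minus charge. On the carbon at the other side of N3 sits a cyclobutyl group, a four-membered carbon ring. The other three ring carbons each carry a hydrogen.

Now walk along the atoms. The chain runs from C9 through N2 and N4 to N5, and C9 is bonded to N3, so a bond from N5 to N3 closes a ring. N3-N5 forms, and it is the one new bond of the step. No bond breaks, and all three azide nitrogens stay in the product. The product has a five-membered ring of four nitrogens and one carbon, sharing two atoms with the six-membered ring, and as drawn it bears no formal charges. N3 ends up bonded to three atoms, and the carbon with the cyclobutyl group stands right next to it, while that group itself has no bond on the list of changes. Between these two structures lies one saddle point, and its height is your question.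

Each number in a solvent rests on single points at the gas-phase geometries, in electronic energy at B3LYP-D3(BJ)/def2-SVP, and is set against the gas phase; the barrier is counted from the minimum at the reactant end of the path; up to 0.5 kcal/mol counts as about the same. The calculation finds a barrier of 19.7 kcal/mol in the gas phase for this ring closure. For acetonitrile, the conductor-like model lowers the barrier by 1.4 kcal/mol; SMD lowers it by 2.2 kcal/mol. For toluene, the conductor-like model lowers the barrier by 0.7 kcal/mol; SMD lowers it by 1.4 kcal/mol. Of the two solvents in the conductor-like model, acetonitrile gives the lower barrier, by 0.7 kcal/mol. The charges are IAO charges. The labelled atoms are the ring nitrogen N3, the ring carbon C9 and the azide nitrogens N2, N4 and N5; at them N3-N5 forms, C9-N2 gains double-bond character, and N4-N5 changes its bond order. At the transition state the labelled atoms bear 0.35 e less charge, signs aside, than at the reactant end of the path. Take 100 steps computed alike whose labelled atoms bear over 0.10 e less charge, signs aside, at the transition state: acetonitrile in the conductor-like model lowers the barrier in 31 of them, leaves it about the same in 37 and raises it in 32; this step is among the 31 with the lower barrier; in SMD acetonitrile lowers this step's barrier.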